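Take the drawing first: `Cl[C:5]#[CH:2].C[BH:7]C>>C[B:7](C)[C:5](Cl)=[CH2:2]`. What sits on the reacting atoms? On the left, C5 carries a chlorine, C2 carries one hydrogen, and B7 carries two methyl groups and H7. As drawn, from left to right, this step is a hydroboration of an alkyne by a free monomeric borane, boron and hydrogen adding to one side over four centres. What are the molecules, then? You have `[CH:2]#[C:5]Cl`, an alkyne with chlorine at one end and hydrogen at the other, and `C[BH:7]C`, a borane with two methyl groups and one hydrogen on boron. On the right you find a single molecule, `[CH2:2]=[C:5](Cl)[B:7](C)C`, an alkene. Which bonds are new? C5-B7 forms, and C2-H7 forms. Which bond is gone? B7-H7 breaks, and H7 passes to C2. C5-C2, drawn triple on the left, is drawn double on the right. In the product, chlorine and boron share C5, and C2 is a methylene end with two hydrogens, the former H7 among them.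

Electronic energies in the gas phase are used throughout; reaction energies are differences between the separate, relaxed molecules of the two sides; both levels are run on one set of geometries, from B3LYP-D3(BJ)/def2-SVP. This step's reaction energy is -58.5 kcal/mol at B3LYP/def2-SVP and -63.7 kcal/mol at B3LYP-D3(BJ)/def2-SVP; the shift is -5.2 kcal/mol. Within the class, over 104 counted steps, the same change of level shifts the reaction energy by -5.3 kcal/mol in the median, by -8.0 kcal/mol to -4.2 kcal/mol in eight of ten; among those counted, this step lies inside that span. For a further step in this class, take 5.3 kcal/mol off its reaction energy at B3LYP/def2-SVP to estimate the one at B3LYP-D3(BJ)/def2-SVP, give or take 2.7 kcal/mol, that span's farthest reach from its median; that margin is on the change of level alone. Worked on this step, -58.5 kcal/mol less 5.3 kcal/mol makes -63.8 kcal/mol; the calculation at B3LYP-D3(BJ)/def2-SVP has -63.7 kcal/mol, 0.1 kcal/mol away, inside the margin.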